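`O=[C:3]1[CH:2]=[C:5](c2ncco2)[C@@H:4]1F`

Start with the neighbours of the carbons that react. C4 carries a fluorine and a hydrogen, and it is bonded to the carbonyl carbon C3 on one side and to C5 on the other. C5 carries an oxazole ring, attached through the oxazole carbon that stands between the ring oxygen and the ring nitrogen. C2 carries one hydrogen and links C5 to C3. C3 carries the carbonyl oxygen.

That is the whole molecule, `O=C1C=C(c2ncco2)[C@@H]1F`, and with its atoms labelled it is `O=[C:3]1[CH:2]=[C:5](c2ncco2)[C@@H:4]1F`. The core is a four-membered ring of carbon atoms holding a ketone and one double bond. The oxazole is a separate five-membered ring with one oxygen and one nitrogen. C4 is the one stereocentre in the drawing.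

The change takes one line to draw: `O=[C:3]1[CH:2]=[C:5](c2ncco2)[C@@H:4]1F>>O=[C:3]=[CH:2]/[C:5](c1ncco1)=[CH:4]/F`. C3-C4 breaks and the ring opens, C3-C2 rises to a double bond, C5-C4 rises to a double bond, and C2-C5 drops to a single bond. The product, `O=C=C/C(=C/F)c1ncco1`, is an isomer of the reactant and has an open chain of four carbons.

Walk along that chain. The carbonyl oxygen stays on C3, which stands at one end with double bonds to oxygen and to C2. C2 keeps its hydrogen. C5 keeps the oxazole ring, which now sits on an inner carbon of the chain. C4 keeps its fluorine and its hydrogen and forms the other end of the chain. The stereocentre at C4 is gone in the product, and the double bond between C5 and C4 is drawn with a defined geometry. The oxazole ring is the same in both structures.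

A card of this reaction's class is counted over 30 reactions that we have computed ourselves, each with a path that joins its two ends; each is, as drawn, an electrocyclic ring opening of a cyclobutenone to a vinylketene; all of them are computed here along the path that forms the new stereogenic double bond in the (Z) form, and start from a 4-fluorocyclobutenone with a group at position 3. Energies are electronic energies at ωB97M-V/def2-TZVP//B3LYP-D3(BJ)/def2-SVP in the gas phase; a barrier counts from the minimum at the reactant end of the path. The card's median barrier is 26.0 kcal/mol, and eight of ten of its barriers lie between 24.6 kcal/mol and 38.5 kcal/mol. The card's test on itself: each member is left out in turn and given the median of the others; the mean absolute error is 3.0 kcal/mol, and 77% of the estimates lie within two kcal/mol. Made without this reaction, the estimate is 26.0 kcal/mol. The calculation gives a barrier of 25.8 kcal/mol. Against the card's middle eight tenths this barrier lies inside the span. The estimate missed by 0.2 kcal/mol, too high; that is smaller than the card's mean error of 3.0 kcal/mol. At the saddle point, for C3-C4 eight of ten of the card's reactions have 2.07 Å to 2.12 Å, the card estimates 2.10 Å, and the calculation gives 2.10 Å. The saddle point is central, judged by how far the bond changes have come.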